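How high is the barrier of this step? Turn first to the drawing.

`[Pd+:6](<-[OH:2][B-:4](O)([c:1]1sccc1)O)(<-[P:5](C)(c1ccccc1)C)[c:3]1c(nn(C)c1CO/N=C/c1c(C)nn(c1Oc1ccccc1F)C)CC>>[Pd:6](<-[P:5](C)(C)c1ccccc1)([c:3]1c(n(nc1CC)C)CO/N=C/c1c(n(C)nc1C)Oc1ccccc1F)([c:1]1sccc1)<-[OH:2][B:4](O)O`

As drawn, the step is a transmetalation from boron to palladium. Look at Pd6: it holds C3 of a pyrazole ring, P5, and O2, the hydroxy oxygen that links it to B4. That pyrazole ring carries an ethyl group, a methyl group on nitrogen, and a chain through an oxime ether to a second pyrazole ring with a fluorophenoxy group. B4 carries O2, further hydroxy groups and the thiophene ring at C1. Which group moves? The thiophene ring. What happens to its bonds? The bond Pd6-C1 is completed, and C1-B4 is lost.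

The energies and geometries are those of the neural network potential OrbMol v2. What is P5? P5 belongs to dimethylphenylphosphine. Where does C1 sit before the step begins? C1 already touches Pd6 at the start, though the drawing shows no bond between the two. How do the groups stand around the metal? Around Pd6, C1 faces P5 and O2 faces C3 in the transition state.

No further arrangement of the groups round palladium was computed. Now follow the bonds one at a time. Pd6-C1 moves from 2.32 Å through 2.15 Å in the transition structure to 2.04 Å. C1-B4 is 1.66 Å at the start and 1.97 Å at the saddle. What about the oxygen bridge? At the start Pd6-O2 is 2.14 Å, at the transition state 2.15 Å. B4-O2 is 1.54 Å at the start, 1.48 Å at the saddle point and 1.40 Å at the end. And the shape at boron? At the transition state the total of the angles between the oxygens at B4 comes to 341°; it is 331° at the start and 360° at the end. Then look at the phosphorus. At the start Pd6-P5 is 2.25 Å, at the transition state 2.28 Å, at the end 2.36 Å.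

The potential mimics ωB97M-V in def2-TZVPD. Now return to your opening question.

Counting starts at the starting minimum, in gas-phase electronic energy. The step costs you a barrier of 9.1 kcal/mol. A single starting conformer stands behind the barrier. The saddle point demands 16.6 kcal/mol for the reverse step. Where does the step finish? The step ends 7.5 kcal/mol below its start.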